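Across `C/[N:5]=[C:6](\c1ccc(-c2ccccc2)cc1)[N:1]=[N+:8]=[N-:2]>>C[n:5]1[c:6](-c2ccc(-c3ccccc3)cc2)[n:1][n:8][n:2]1`, the one bond to be made is N5-N2, and the bonds that change their order are C6-N1, N5-C6, N1-N8 and N8-N2. As drawn, from left to right, this step is an azide-tetrazole ring closure.

Every atom of the reactant keeps its neighbours, so this step breaks no bond. The reactant is an open-chain azide. Its carbon C6 has three partners: N5 through a double bond, N1 through a single bond, and a phenyl ring that carries a second phenyl ring at its para position. N5 carries a methyl group. Across the N5-C6 double bond, as drawn, this methyl group stands trans to the azide and cis to the biphenyl unit. The azide itself is the chain of N1, N8 and N2, joined by two double bonds, with a formal positive charge on N8 and a formal negative charge on N2.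

A chain of five atoms thus runs N5, C6, N1, N8, N2, and its two ends, N5 and N2, are unbonded in the reactant. A bond between these ends closes a ring.

In the product, the new bond N5-N2 completes a five-membered tetrazole ring of four nitrogen atoms and one carbon atom, and the formal charges of the azide have disappeared. N5-C6 drops to a single bond, C6-N1 gains double-bond character, and N8-N2 is now a ring bond. The biphenyl unit stays on C6, and N5, now a ring atom, is bonded to C6, N2 and its methyl group.

Gas phase, electronic energies, barriers from the reactant at its lowest located minimum; the geometries come from B3LYP-D3(BJ)/def2-SVP. Between B3LYP-D3(BJ)/def2-SVP and B3LYP-D3(BJ)/def2-TZVP this step's barrier moves by +0.7 kcal/mol: from 13.0 kcal/mol to 13.7 kcal/mol. For that change the class's median is -0.1 kcal/mol over 355 steps computed alike; eight of ten lie between -0.5 kcal/mol and +0.7 kcal/mol; this step lies at the upper edge of that span. A small median move, -0.1 kcal/mol: on a next step of this class computed alike allow for 0.8 kcal/mol around the barrier at B3LYP-D3(BJ)/def2-SVP with the median added: so near the sum came to the barrier at B3LYP-D3(BJ)/def2-TZVP in eight of ten or more of these steps. This step's own sum, 12.9 kcal/mol, misses its barrier at B3LYP-D3(BJ)/def2-TZVP by 0.8 kcal/mol: within the allowance.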